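`CC(=O)/[CH:5]=[N+:3](/C)[O-:4].NC(=O)[CH:1]=[CH2:7]`

Two new bonds have to be made here: C5-C7 forms and O4-C1 forms. On the one side stands `CC(=O)/[CH:5]=[N+:3](/C)[O-:4]`, where C5 is double-bonded to N3 and N3 carries the negatively charged O4. On the other side stands `NC(=O)[CH:1]=[CH2:7]`, with the C7-C1 double bond next to a primary amide group. In the product `CC(=O)[C@@H:5]1[N:3](C)[O:4][C@H:1](C(N)=O)[CH2:7]1` the bond C5-N3 drops to a single bond and the bond C7-C1 drops to a single bond. The drawn product holds a ring of five atoms, with the acetyl group on C5 and the amide group on C1. At the transition state the reacting atoms form a ring of five atoms, and its shape is exo.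

How high is the climb to that saddle point? And what does one mean by the barrier, when the same saddle point can be quoted in several ways? A convention comes before any figure: barriers are counted from the separated molecules; unless something else is named they are given in electronic energy, in the gas phase, at ωB97M-V/def2-TZVP//B3LYP-D3(BJ)/def2-SVP. On those terms the calculation gives a barrier of 8.7 kcal/mol in electronic energy above the separated molecules at ωB97M-V/def2-TZVP//B3LYP-D3(BJ)/def2-SVP in the gas phase.

What happens as one kind of energy is exchanged for the next? With the vibrations in their ground state, one has a barrier of 10.4 kcal/mol in electronic energy with zero-point energy above the separated molecules at ωB97M-V/def2-TZVP//B3LYP-D3(BJ)/def2-SVP in the gas phase. The thermal terms then lead to a barrier of 9.6 kcal/mol in enthalpy above the separated molecules at ωB97M-V/def2-TZVP//B3LYP-D3(BJ)/def2-SVP in the gas phase. The next kind is the free energy, and the computed value is a barrier of 23.8 kcal/mol in free energy (harmonic, 1 atm) above the separated molecules at ωB97M-V/def2-TZVP//B3LYP-D3(BJ)/def2-SVP in the gas phase. As for the size of that step, going from electronic energy to free energy (harmonic, 1 atm) at B3LYP-D3(BJ)/def2-SVP in the gas phase raises the barrier, counted from the separated molecules, by 15.1 kcal/mol. Treating the soft vibrations differently yields a barrier of 24.4 kcal/mol in free energy (low modes after Grimme, 1 atm) above the separated molecules at ωB97M-V/def2-TZVP//B3LYP-D3(BJ)/def2-SVP in the gas phase.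

The standard state of a free energy for dissolved species is a fixed reference concentration of each species, in place of the fixed reference pressure used for a gas. For this pair of molecules the harmonic figure then reads a barrier of 21.9 kcal/mol in free energy (harmonic, 1 M) above the separated molecules at ωB97M-V/def2-TZVP//B3LYP-D3(BJ)/def2-SVP in the gas phase.

What do other functionals make of the same geometries? Side by side, with the saddle point and the minima on both sides kept as optimised at B3LYP-D3(BJ)/def2-SVP, the barrier in electronic energy above the separated molecules in the gas phase comes to 3.6 kcal/mol at B3LYP-D3(BJ)/def2-SVP, 12.6 kcal/mol at B3LYP/6-31G(d), 2.1 kcal/mol at PBE0-D3(BJ)/def2-SVP, 11.0 kcal/mol at ωB97X-D/def2-TZVP and 8.7 kcal/mol at ωB97M-V/def2-TZVP. Against the method of the geometry itself, set against B3LYP-D3(BJ)/def2-SVP, B3LYP/6-31G(d)//B3LYP-D3(BJ)/def2-SVP raises the barrier, counted from the separated molecules, by 9.0 kcal/mol, both in electronic energy in the gas phase. In the same comparison, set against B3LYP-D3(BJ)/def2-SVP, PBE0-D3(BJ)/def2-SVP//B3LYP-D3(BJ)/def2-SVP lowers the barrier, counted from the separated molecules, by 1.5 kcal/mol, both in electronic energy in the gas phase. Likewise, set against B3LYP-D3(BJ)/def2-SVP, ωB97X-D/def2-TZVP//B3LYP-D3(BJ)/def2-SVP raises the barrier, counted from the separated molecules, by 7.4 kcal/mol, both in electronic energy in the gas phase.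

What does a surrounding medium do to the figure? For acetonitrile, going from the gas phase to the SMD (solvation model based on density) continuum model of acetonitrile at B3LYP-D3(BJ)/def2-SVP, in electronic energy, raises the barrier, counted from the separated molecules, by 3.4 kcal/mol. For toluene, going from the gas phase to the SMD (solvation model based on density) continuum model of toluene at B3LYP-D3(BJ)/def2-SVP, in electronic energy, raises the barrier, counted from the separated molecules, by 2.6 kcal/mol.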